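Let me write the step down: `n1c[c:5]c(N(C[CH:8]=[CH2:6])C(c2csc(-c3ccc4c(c3)CCO4)n2)=O)c(c1)N1CCNCC1>>C(=O)(c1csc(n1)-c1ccc2c(c1)CCO2)N1c2c(cnc[c:5]2[C@@H:8]([CH2:6])C1)N1CCNCC1`. C8-C5 has to form. As drawn, no bond breaks. C6-C8 drops to a single bond. Now the neighbours. In the reactant, C5 is the bare carbon of the pyridine ring, and it carries the unpaired electron. One ring neighbour of C5 bears the amide nitrogen. That nitrogen holds the allyl group, with C8 as its middle carbon and C6 as its terminal methylene. The same nitrogen holds the carbonyl group of the thiazole. The piperazine ring stands on the next pyridine carbon beyond the one bearing that nitrogen. In the product, C6 is a methylene radical hanging from C8. I have the class now. The step is a closure of a five-membered ring by an aryl radical onto an allyl group. I need one reference length, and I take it from the reactant, which has C6-C8 measuring 1.32 Å at the path's start. Now the questions. How far apart are C8 and C5 in the transition structure? How much has the double bond stretched there? The transition state has a C8-C5 distance of 2.32 Å in the transition state, along with C6-C8 of length 1.35 Å at the transition state. I compare that with the product, which has C8-C5 at 1.52 Å at the end of the path and C6-C8 measuring 1.49 Å at the product end of the path. How high is the climb? For the energies, gas-phase electronic energy is meant, measured from the reactant-side minimum. OrbMol v2 (a neural network potential) supplied energies and structures. The calculation gives this step a 5.1 kcal/mol barrier. Where does the step come out? I note a reaction energy that comes to -32.4 kcal/mol from one end of the path to the other. A single starting conformer stands behind the barrier. The potential mimics ωB97M-V/def2-TZVPD.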